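Let us start with what the forecaster could see, and what not. It had the drawn structures, the bonds that change, and the method and medium; it saw none of the calculated values. You are in the same position for the moment, so look at the reactant `C[O:7][CH:8](O)[CH:5](N)[C:3]#N`. C8 carries a hydroxyl group and the methoxy oxygen O7. Its neighbour C5 carries an amino group and the cyano carbon C3. The products are `N/[CH:5]=[CH:8]/O` and `C[O:7][C:3]#N`.

Which bonds have to change? C8-O7 breaks. C5-C3 breaks. O7-C3 forms, and the methoxy group leaves joined to the cyano carbon. C8-C5 rises to a double bond. How many atoms take part? Four: O7, C8, C5 and C3 close a ring of four atoms at the transition state.

Now the reasoning from the structures alone. The forecaster reasoned that a shift through so small a ring should be costly in geometry and poorly matched electronically. It thought that the hydroxyl and amino groups would act as donors toward the growing double bond and toward any positive character on C8. It reasoned that the cyano group would tolerate charge arriving at C3, so that the reorganisation should get some push-pull help. The forecaster judged that the nitrile carbon would still be a poor partner for a neutral oxygen, and that the departing oxygen would find only weak support. From this balance the forecaster expected a high barrier, tempered by the substituents. As for the look of the saddle point, the forecaster reasoned that the products would be less stable than the reactant, so that the transition state should lie toward the product side. It expected both breaking bonds to be well stretched there, and it expected C5-C3 to be the more stretched of the two.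

What does the calculation give for the geometry? The reactant minimum has a C5-C3 distance of 1.47 Å at the reactant end of the path and a C8-O7 distance of 1.38 Å. The saddle point shows lengths of 1.53 Å for O7-C3 and 1.57 Å for C5-C3 and 1.99 Å for C8-O7 at the transition state, and it has a single imaginary frequency of 428i cm-1. Which stretch carries that mode? In the calculation, of the stretching of the three forming and breaking bonds in the imaginary mode, C8-O7 makes up 55%, and of the stretching of the three forming and breaking bonds in the imaginary mode, C5-C3 makes up 9%.

How far has each bond come? A word on the measures: the charges are IAO charges and the bond orders are of Wiberg's kind, in the IAO basis, at B3LYP-D3(BJ)/def2-SVP. By that measure C8-O7 has made 64% of its change in bond order at the transition state, while C5-C3 has made 19% of its change in bond order. For the new bond, O7-C3 has made 58% of its change in bond order. Over the whole set, on average the three forming and breaking bonds stand at 47% of their change in bond order. As for the sequence, along the path C8-O7 changes before C5-C3, and along the path C8-O7 and O7-C3 change together. On the shape of the path, the path runs in one stage.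

Now you need energies, and with them a convention: unless something else is named, an energy here is an electronic energy at ωB97M-V/def2-TZVP on geometries from B3LYP-D3(BJ)/def2-SVP in the gas phase, and a barrier is counted from the minimum at the reactant end of the path. The calculation gives a 73.5 kcal/mol barrier in electronic energy above the minimum at the reactant end of the path at ωB97M-V/def2-TZVP//B3LYP-D3(BJ)/def2-SVP in the gas phase. For the whole step it gives a reaction energy of 33.2 kcal/mol in electronic energy between the minima at the two ends of the path at ωB97M-V/def2-TZVP//B3LYP-D3(BJ)/def2-SVP in the gas phase.

That leaves the verdicts, item by item. On the height of the climb: the blind forecast of 55.0 kcal/mol for the barrier in electronic energy above the minimum at the reactant end of the path at ωB97M-V/def2-TZVP//B3LYP-D3(BJ)/def2-SVP in the gas phase came out 18.5 kcal/mol too low. On the bond to the cyano carbon: the blind forecast of 2.15 Å for C5-C3 at the transition state came out 0.58 Å too long. On the bond to the methoxy oxygen: the forecast of 1.95 Å for C8-O7 came out 0.04 Å too short, which counts as a hit. On the place of the saddle point along the path: the blind forecast that the transition state would be late does not hold: the transition state is central.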